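Student: What actually happens, bond by bond, when this diazo compound meets this imine, and how high is the barrier?

Tutor: Let us take it slowly and start at the reactant end of the path, with the two molecules as drawn: `C[CH:9]=[N+:4]=[N-:1].C/[CH:2]=[N:8]/c1ccc(F)cc1>>C[C@H:9]1[N:4]=[N:1][N:8](c2ccc(F)cc2)[C@@H:2]1C`.

The step drawn here, read from left to right, is a 1,3-dipolar cycloaddition of a diazo compound to an imine.

Look at each partner in turn. In `C[CH:9]=[N+:4]=[N-:1]`, C9 carries a methyl group and one hydrogen, and it is doubly bonded to N4, which is doubly bonded in turn to the terminal atom N1. N4 bears a formal plus charge and N1 a formal minus charge. In `C/[CH:2]=[N:8]/c1ccc(F)cc1`, C2 carries a methyl group and one hydrogen, it is doubly bonded to N8, and N8 bears the fluorophenyl ring. So each partner brings a carbon end and a nitrogen end.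

A word on terms: by bond order is meant the Wiberg bond order in the IAO basis, by charge the IAO charge.

Now compare the two sides of the arrow. Two bonds form, C9-C2 and N1-N8, and these close a five-membered ring in `C[C@@H:2]1[C@@H:9](C)[N:4]=[N:1][N:8]1c1ccc(F)cc1`. C9-N4 drops to a single bond, and C2-N8 drops to a single bond. The fluorophenyl ring stays on N8, and the methyl groups stay on C9 and C2.

The path runs in one stage. For the energies along it, note that unless something else is named, an energy here is an electronic energy at B3LYP-D3(BJ)/def2-SVP in the gas phase, and a barrier is counted from the complex of the two partners.

Now go along the path and watch the pair C9 and C2, and the pair N1 and N8. 25% into the stretch of the path in which the bonds change, the electronic energy at B3LYP-D3(BJ)/def2-SVP in the gas phase stands at 16.9 kcal/mol above the complex of the two partners; C9-C2 is 2.16 Å long (bond order 0.32), N1-N8 is 2.41 Å long (0.16).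

Where does the transition state lie? The transition state comes at 32% of the stretch of the path in which the bonds change.

And how high is it? The climb comes out as an 18.1 kcal/mol barrier in electronic energy above the complex of the two partners at B3LYP-D3(BJ)/def2-SVP in the gas phase. Beside it stands a 20.2 kcal/mol barrier in electronic energy above the complex of the two partners at ωB97M-V/def2-TZVP//B3LYP-D3(BJ)/def2-SVP in the gas phase.

How far have the forming bonds got there? The two forming bonds have made 34% of their change in bond order at the transition state, on average: by that measure (under 40% early, over 60% late) it is early; where it lies on the way, in per cent of the stretch, is another measure.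

Do C9-C2 and N1-N8 change together, or one after the other? Along the path N1-N8 lags behind C9-C2. In the calculation, C9-C2 is half changed at 33% of the stretch of the path in which the bonds change, and N1-N8 is half changed at 61% of that stretch.

Now return to C9-C2 and N1-N8 once more. 99% into the stretch of the path in which the bonds change, the electronic energy at B3LYP-D3(BJ)/def2-SVP in the gas phase stands at 10.8 kcal/mol below the complex of the two partners; C9-C2 is 1.53 Å long (bond order 0.98), N1-N8 is 1.43 Å long (1.03). At 99% of that stretch the path is not yet at its end: the energy there lies 11.5 kcal/mol above the minimum at the product end of the path. The calculation finds a reaction energy in electronic energy between the minima at the two ends of the path at B3LYP-D3(BJ)/def2-SVP in the gas phase that comes to -22.3 kcal/mol.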